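The groups on the reacting atoms stand in the drawn scheme `[CH2:2]=[N+:4]=[N-:3].C1COC([C:8]#[CH:5])O1>>C1COC([C:8]2=[CH:5][N:3]=[N:4][CH2:2]2)O1`: the alkyne carbon C5 carries a single hydrogen, whereas the alkyne carbon C8 carries a five-membered ring with two oxygen atoms, attached through the ring carbon that lies between those oxygens. At the other end of the scheme, C2 is a methylene end, doubly bonded to N4, which has a formal positive charge, and N3, the terminal nitrogen, has a formal negative charge. Partner A is `[CH2:2]=[N+:4]=[N-:3]`, which bears C2, N3 and N4, and partner B is `[CH:5]#[C:8]C1OCCO1`, which bears C5 and C8. The step drawn here, read from left to right, is a 1,3-dipolar cycloaddition of a diazo compound to an alkyne.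

Read across the arrow, two bonds form, C2-C8 and N3-C5, and the product contains a new ring of five atoms. C2-N4 drops to a single bond. C8-C5 is drawn triple on the left and double on the right. The oxygen-bearing ring stays on C8, so the two ends of partner A add across the alkyne: C2 to the substituted carbon C8, N3 to C5.

How long are the forming bonds at the transition state? The saddle point has a single imaginary frequency of 447i cm-1 and lengths of 2.22 Å for C2-C8 and 2.38 Å for N3-C5 at the transition state, and the reacting atoms there form a ring of five atoms. The path ends with C2-C8 at 1.49 Å at the product end of the path and N3-C5 at 1.43 Å. The path has a single stage.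

For the bond changes, by bond order is meant the Wiberg bond order in the IAO basis, by charge the IAO charge, at B3LYP-D3(BJ)/def2-SVP. How far has each bond come, and where does the saddle point lie between the two ends? The saddle point carries a C2-C8 bond order of 0.31 at the transition state and an N3-C5 bond order of 0.25. The bonds already present stand at a C2-N4 bond order of 1.33, a C8-C5 bond order of 2.58 and an N4-N3 bond order of 2.31. On average the two forming bonds stand at 26% of their change in bond order, and the transition state is early.

Which partner supplies electrons to the other? Partner A has given up 0.12 e of charge at the transition state, and partner B has taken up 0.12 e of charge at the transition state. Among the frontier orbitals, the gap from the HOMO of partner B to the LUMO of partner A at B3LYP-D3(BJ)/def2-SVP, 5.9 eV, is smaller than the gap from the HOMO of partner A to the LUMO of partner B at B3LYP-D3(BJ)/def2-SVP, 6.7 eV.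

How high is the barrier, and where does the step end? The level is B3LYP-D3(BJ)/def2-TZVP//B3LYP-D3(BJ)/def2-SVP in the gas phase, the energies are given in electronic energy with zero-point energy and a barrier is counted from the complex of the two partners, unless something else is named. The calculation gives a barrier that comes to 17.5 kcal/mol in electronic energy with zero-point energy above the complex of the two partners at B3LYP-D3(BJ)/def2-TZVP//B3LYP-D3(BJ)/def2-SVP in the gas phase. For the whole step, it finds a reaction energy that comes to -43.9 kcal/mol in electronic energy with zero-point energy between the minima at the two ends of the path at B3LYP-D3(BJ)/def2-TZVP//B3LYP-D3(BJ)/def2-SVP in the gas phase. For steps of this kind the more reliable ωB97M-V/def2-TZVP puts the reaction energy about 8 kcal/mol lower than B3LYP-D3(BJ)/def2-TZVP does, which would make it about -52 kcal/mol with zero-point energy for this step.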